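Which bonds have to be made and changed in `C/[CH:8]=[C:2](\N)O[CH:1]=[O:5]>>C[C@@H:8]1[O:5][C@H:1]2O[C@:2]21N`, and what barrier does the calculation give for that step?

The class of this step gathers steps that start from one molecule, drawn from a public data set and recomputed alike, in each of which, as here, a carbon-carbon bond forms, a carbon-oxygen bond forms, a carbon-carbon double bond becomes a single bond and a carbon-oxygen double bond becomes a single bond. Of a structure only the changing bonds, and which of them have an atom in common, decide on membership; 9 non-hydrogen atoms is the largest member's size.

Start with the bonds. C2-C1 forms and C8-O5 forms, while C2-C8 drops to a single bond and C1-O5 drops to a single bond. The reactant is an open-chain formate ester. C1 is the formyl carbon: it carries one hydrogen, the double-bonded O5 and the ester oxygen, which has no label. That oxygen links C1 to C2. Besides the ester oxygen and its double bond to C8, C2 carries an amino group, and C8 carries a methyl group and one hydrogen. Read along the chain, O5, C1, the ester oxygen, C2 and C8 make a row of five atoms with a double bond at each end. The product has two new rings sharing C2-C1: a ring of three atoms, closed by the ester oxygen, and a ring of four atoms, closed by O5 and C8. C1, C2 and C8 are now saturated ring carbons, each drawn with a defined configuration, and O5 is a ring oxygen between C1 and C8.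

Counted from the minimum at the reactant end of the path: electronic energies, gas phase, geometries from B3LYP-D3(BJ)/def2-SVP throughout. From B3LYP-D3(BJ)/def2-SVP to ωB97M-V/def2-TZVP this step's barrier goes from 82.9 kcal/mol to 80.1 kcal/mol: by -2.8 kcal/mol. Eight of ten of the 118 steps of its class computed alike show a move between -4.7 kcal/mol and -1.2 kcal/mol, with a median of -2.7 kcal/mol: this step lies inside that span. Take the barrier at B3LYP-D3(BJ)/def2-SVP of a next step computed alike and add the median of its class; the barrier at ωB97M-V/def2-TZVP should lie within 2.0 kcal/mol of that: in the class itself that held for eight of ten or more of the steps. With nothing added this step's barriers at B3LYP-D3(BJ)/def2-SVP and at ωB97M-V/def2-TZVP lie 2.8 kcal/mol apart; with the median added the sum reads 80.2 kcal/mol and misses by 0.1 kcal/mol: within the allowance. This step is one of the 118 steps counted.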